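The forecaster thought of a reactive dipole meeting a plain alkyne as soon as it saw the two structures. The drawing runs like this: `Fc1ccc([C:2]#[N+:6][O-:4])cc1.C1CC1[C:1]#[CH:5]>>Fc1ccc(-[c:2]2[n:6][o:4][cH:5][c:1]2C2CC2)cc1`. The step drawn here, read from left to right, is a 1,3-dipolar cycloaddition of a nitrile oxide to an alkyne. Partner A is `[O-:4][N+:6]#[C:2]c1ccc(F)cc1`, which bears C2, O4 and N6, and partner B is `[CH:5]#[C:1]C1CC1`, which bears C1 and C5. In partner A the fluorophenyl ring carries C2, C2 is bonded to N6, and N6 is bonded to O4, which gives the molecule two ends, C2 and O4. In partner B a triple bond joins C1 and C5; C1 bears the cyclopropyl group and C5 bears the hydrogen at the open end of the alkyne. Two bonds form, C2-C1 and O4-C5. The product carries a ring of five atoms, with the fluorophenyl ring on C2 and the cyclopropyl group on the neighbouring C1.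

The forecaster reasoned that the fluorine would sit too remote to change the dipole. It thought the cyclopropyl group would get in the way a little at C1. It expected this orientation to cost somewhat more than the opposite one, since C2 would have to reach the substituted carbon and the orbital weighting of the paired ends would be less favourable. It reasoned that a reactive dipole and an alkyne open at C5 should still keep the barrier down. The forecaster expected the two forming distances to lie close together, with C2-C1 slightly the shorter. It reasoned that the group on C1 would slow the carbon end a little. Both forming bonds should still be long and both skeletons only partly bent at the saddle point, and the forecaster concluded that the transition state would be central.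

The calculation locates a saddle point with a single imaginary frequency of 435i cm-1. Along the path the bonds change in one stage. Start with the carbon end of the new ring, where the optimised structure has C2-C1 measuring 2.25 Å at the transition state. The forecast of 2.22 Å for C2-C1 proved 0.03 Å too short, which counts as a hit. At the oxygen end the saddle point has O4-C5 measuring 2.26 Å. The forecast of 2.32 Å for O4-C5 proved 0.06 Å too long, which counts as a hit. For scale, the product end of the path has C2-C1 measuring 1.45 Å at the product end of the path and O4-C5 measuring 1.34 Å. Turning to the motion of the atoms, of the stretching of the two forming bonds in the imaginary mode, C2-C1 makes up 63%.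

The bond orders are of Wiberg's kind, in the IAO basis and the charges are IAO charges, at B3LYP-D3(BJ)/def2-SVP. How far have the new bonds come? The saddle point shows a bond order of 0.26 for C2-C1 at the transition state and a bond order of 0.23 for O4-C5. Of the bonds already drawn in the partners, the same structure has a bond order of 1.41 for N6-O4, a bond order of 2.08 for C2-N6 and a bond order of 2.56 for C1-C5. C2-C1 has covered 22% of the way to its product bond order, and O4-C5 has covered 19% of the way to its product bond order. At the transition state, C2-C1 and O4-C5 are about equally far along, with a synchronicity of 0.94 at the transition state. The two forming bonds have made 20% of their change in bond order on average at the transition state. The blind forecast that the transition state would be central does not hold: the saddle point is early.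

What about charge? The oxygen end goes from a charge of -0.37 e on O4 at the reactant end of the path to a charge of -0.30 e on O4 at the transition state. Over each whole molecule, the saddle point has a net charge of -0.01 e on partner A at the transition state and a net charge of 0.01 e on partner B at the transition state. On the orbitals of the two separate molecules, the gap from the HOMO of partner B to the LUMO of partner A at B3LYP-D3(BJ)/def2-SVP, 5.3 eV, is smaller than the gap from the HOMO of partner A to the LUMO of partner B at B3LYP-D3(BJ)/def2-SVP, 7.4 eV.

That leaves the energy. Unless something else is named, an energy here is an electronic energy at ωB97M-V/def2-TZVP on geometries from B3LYP-D3(BJ)/def2-SVP in the gas phase and a barrier is counted from the complex of the two partners. Over the whole step the calculation gives a reaction energy that comes to -77.5 kcal/mol in electronic energy between the minima at the two ends of the path at ωB97M-V/def2-TZVP//B3LYP-D3(BJ)/def2-SVP in the gas phase. How high is the climb to the saddle point? One set of structures, the saddle point and the minima on both sides as optimised at B3LYP-D3(BJ)/def2-SVP, gives a barrier in electronic energy above the complex of the two partners in the gas phase of 18.6 kcal/mol at B3LYP-D3(BJ)/def2-SVP, 18.4 kcal/mol at PBE0-D3(BJ)/def2-SVP, 21.4 kcal/mol at ωB97X-D/def2-SVP, 22.7 kcal/mol at ωB97X-D/def2-TZVP and 20.7 kcal/mol at ωB97M-V/def2-TZVP. The blind forecast of 13.5 kcal/mol for the barrier in electronic energy above the complex of the two partners at ωB97M-V/def2-TZVP//B3LYP-D3(BJ)/def2-SVP in the gas phase proved 7.2 kcal/mol too low.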